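Four bonds have to be dealt with in `C[C@H:7]([NH:4][CH:6]=O)[CH2:9][OH:5]`. C6-H5 forms. O5-H5 breaks, C7-C9 breaks and N4-C6 breaks. What is left when that is done? Read off the drawn structures, there are three fragments: `[H]/[N:4]=[CH:7]\C`, which keeps the methyl group on C7, then `[O:5]=[CH2:9]` from the former hydroxymethyl arm, and `O=[CH2:6]` from the formyl group with H5 now on its carbon. In the drawing C9-O5 rises to a double bond, and C7-N4 rises to a double bond as well.

How are the reacting atoms arranged where the energy peaks? At the saddle point they form a ring of six atoms: H5, O5, C9, C7, N4 and C6. H5 passes from O5 to C6 across that ring, all in the same step.

A sceptic wants to know what a barrier for this step means before hearing any value. Where were the structures found, and from which point is the climb counted? On that, what follows is electronic energy at B3LYP-D3(BJ)/def2-SVP in the gas phase wherever nothing else is named, with each barrier counted from the minimum at the reactant end of the path. The saddle point and the minima on both sides of it were optimised there, and each other level is a single point on those geometries.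

How high is the climb, then, and how does the answer depend on who is asked? The calculation gives a barrier of 83.7 kcal/mol in electronic energy above the minimum at the reactant end of the path at B3LYP-D3(BJ)/def2-SVP in the gas phase. Asked next, the second functional gives a barrier of 92.4 kcal/mol in electronic energy above the minimum at the reactant end of the path at M06-2X/def2-TZVP//B3LYP-D3(BJ)/def2-SVP in the gas phase. The third functional gives a barrier of 92.9 kcal/mol in electronic energy above the minimum at the reactant end of the path at ωB97M-V/def2-TZVP//B3LYP-D3(BJ)/def2-SVP in the gas phase.

What does the fragmentation cost from end to end? The calculation gives a reaction energy of 53.6 kcal/mol in electronic energy between the minima at the two ends of the path at B3LYP-D3(BJ)/def2-SVP in the gas phase. Beside it stands a reaction energy of 55.9 kcal/mol in electronic energy between the minima at the two ends of the path at M06-2X/def2-TZVP//B3LYP-D3(BJ)/def2-SVP in the gas phase. The remaining value is a reaction energy of 53.8 kcal/mol in electronic energy between the minima at the two ends of the path at ωB97M-V/def2-TZVP//B3LYP-D3(BJ)/def2-SVP in the gas phase.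

How much does the barrier move against the level of the geometry? According to the calculation, going from B3LYP-D3(BJ)/def2-SVP to M06-2X/def2-TZVP//B3LYP-D3(BJ)/def2-SVP, in electronic energy in the gas phase, raises the barrier, counted from the minimum at the reactant end of the path, by 8.7 kcal/mol. For the other functional, going from B3LYP-D3(BJ)/def2-SVP to ωB97M-V/def2-TZVP//B3LYP-D3(BJ)/def2-SVP, in electronic energy in the gas phase, raises the barrier, counted from the minimum at the reactant end of the path, by 9.2 kcal/mol.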